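Groups at the reacting atoms in `C[C:5]1(C)[NH:2][C:3](=O)[C@@H:9]1O>>C[C:5](C)=[CH:9]O.O=[C:3]=[NH:2]`, straight from the drawing: two methyl groups on C5, a hydroxyl group and a hydrogen on C9, a carbonyl oxygen on C3, a hydrogen on N2. The class of this step gathers steps that start from one molecule, drawn from two public data sets and recomputed at one level, in each of which, as here, a carbon-carbon bond breaks, a carbon-nitrogen bond breaks, a carbon-carbon single bond becomes a double bond and a carbon-nitrogen single bond becomes a double bond. Of a structure only the changing bonds, and which of them have an atom in common, decide on membership; 9 non-hydrogen atoms is the largest member's size.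

The starting molecule `C[C:5]1(C)[NH:2][C:3](=O)[C@@H:9]1O` is a beta-lactam, a ring of four atoms as drawn, closed by C5, N2, C3 and C9. Inside that ring N2-C3 is the amide link, and C5 carries no hydrogen. C9 is a stereocentre with a set configuration in the drawing, bonded to C5 and to the carbonyl carbon C3. Now the changes. C9-C3 breaks and C5-N2 breaks: two ring bonds that share no atom. Of the other two ring bonds, C5-C9 rises to a double bond and N2-C3 rises to a double bond. At the saddle point the reacting atoms form a ring of four atoms. One molecule gives two. The enol `C[C:5](C)=[CH:9]O` has the new double bond C5-C9, with C5 bearing two methyl groups and C9 bearing hydroxyl and hydrogen, its stereocentre gone. Isocyanic acid `[NH:2]=[C:3]=O` has the new double bond N2-C3, with N2 bearing a hydrogen and C3 bearing a second double bond, to oxygen.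

Both barriers count from the minimum at the reactant end of the path, at B3LYP-D3(BJ)/def2-SVP, with geometries and harmonic frequencies of that level, as an ideal gas at 298.15 K and 1 atm; in this class one molecule passes through the saddle point. A free energy of activation holds more than the electronic barrier: the changes in zero-point energy and thermal enthalpy, and the entropy change times minus the temperature. This step has an electronic barrier of 45.2 kcal/mol; in free energy it stands at 43.5 kcal/mol: a correction of -1.7 kcal/mol. Among 77 steps of this class the correction runs from -4.7 kcal/mol to -2.2 kcal/mol in four cases of five, with -3.5 kcal/mol as its median; the step told here lies over that range. On a further step of the class take 3.5 kcal/mol off the electronic barrier and keep a margin of 1.3 kcal/mol: that held in at least four of five counted steps. The rule's answer for this step is 41.7 kcal/mol, the calculated barrier 43.5 kcal/mol; they part by 1.8 kcal/mol: outside the margin.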